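How high is the barrier of this gold step, and what shape does the top take? The step is drawn as `[Au+:3]<-1(<-[C:1](C)#[C:4]1c1cc(ccc1[NH2:5])OCc1cn(nn1)-c1ccc(cc1)OC)<-[C:2]1N(C=CN1c1c(C)cccc1C)c1c(cccc1C)C>>[Au:3]([C:4]1c2c(ccc(c2)OCc2nnn(c2)-c2ccc(OC)cc2)[NH2+:5][C:1]=1C)<-[C:2]1N(c2c(C)cccc2C)C=CN1c1c(cccc1C)C`. The source of both energies and geometries is OrbMol v2 (a neural network potential). In the drawing, a benzene ring carries the alkyne carbon C4, and the neighbouring ring carbon carries the amino nitrogen N5, while the other alkyne carbon, C1, bears a methyl group. The step is the closure of a five-membered ring by a neighbouring heteroatom on a gold-bound alkyne. Further along the benzene ring, an ether oxygen leads through a methylene group to a triazole ring, which carries a methoxyphenyl group. In the starting complex Au3 holds a dixylyl imidazolylidene carbene, and the alkyne C1 and C4 sits on Au3 side-on. The drawn end is an indole ring with Au3 on C4, a methyl group on C1 and hydrogens on N5. As the drawing has it, C1-N5 forms while Au3-C1 breaks. The system is a singly charged cation, computed without a counterion.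

The drawing leaves the path open. How far is N5 from C1 at the top, and how firmly does Au3 still hold C1 there? Does Au3 settle on C4 as the ring forms, and what becomes of the alkyne? The geometry answers in turn. C1-N5 passes from 2.31 Å at the top to 1.52 Å at the finish. At the outset Au3-C1 is 2.22 Å, at the top 2.69 Å, at the finish 3.06 Å. Au3-C4 passes from 2.22 Å through 2.08 Å at the top to 2.04 Å. At the outset the angle Au3-C4-C1 is 74°, at the top 105°, at the finish 129°. C4-C1 runs from 1.23 Å at the outset to 1.26 Å at the top and to 1.33 Å at the finish. The angle C2-Au3-C4 moves from 177° at the top to 178° at the finish.

The energies remain. OrbMol v2 imitates ωB97M-V/def2-TZVPD, and a small network trained at this level on like steps corrected the electronic energies. Zero-point energy is left out of the electronic energies. The scale is gas-phase electronic energy, from the first minimum, if nothing else is said. The step carries a 10.6 kcal/mol barrier in electronic energy. A single initial conformer lies behind the barrier. The second minimum sits 10.0 kcal/mol below the first in electronic energy. The finish faces a barrier that comes to 20.6 kcal/mol in electronic energy for the way back. Thermal terms were taken from the potential without the correction. The ascent costs a free energy barrier of 11.6 kcal/mol at 298 K and one atmosphere (Grimme's treatment of low modes). In free energy at 298 K, the end minus the start is -4.8 kcal/mol.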